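We start at the thiadiazole end of `Fc1cc[c:5]([O:2]c2c(cc(c(c2)F)S(=O)(=O)Nc2ncns2)Cl)[c:7](-[c:3]2[cH:8]cn[n:6]2C2CNC2)[cH:1]1`, compound P. A ring carbon of the thiadiazole holds a sulfonamide nitrogen, the sulfur leads to a benzene ring carrying chlorine and fluorine, and from there the ether oxygen O2 takes us to C5 of a second benzene ring, which has its own fluorine. Beside C5 stands C7, and C7 is bonded to C3 of a pyrazole whose N6 holds an azetidine. That bond, C7-C3, is where we stop.

Now the other board: `[C@H:13](n1ccnc1)(c1ccc(cc1)F)[c:11]1[c:16]([cH:10][nH]c1)-[c:12]1[c:15](Cl)ccc[cH:14]1`, compound Q. We enter at its fluorophenyl ring and step to a stereogenic carbon holding H13 and an imidazole nitrogen. That carbon is bonded to C11 of a pyrrole, C11 sits beside C16, and C16 is bonded to C12 of a chlorophenyl ring. Here we stop again, at C16-C12.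

In each the step is a biaryl-type turn through the plane. Each axis joins a benzene ring to an azole, and that is what the pair shares. What differs at the axis is the azole itself, a pyrazole in compound P and a pyrrole in compound Q. The source of both energies and geometries is OrbMol v2, a neural network potential. We take compound P first, marker in hand.

Of the four atoms beside the axis of compound P, C1 bears a hydrogen, C5 bears an ether oxygen, C8 bears a hydrogen and N6 bears a branched alkyl carbon. Going through the plane brings C5 of compound P past C8 and C1 past N6. The twist about C7-C3 of compound P goes from about 55° in the starting form to 3° at the top of the barrier and to about 60° in the final form. On the edge where C5 of compound P faces C8, the closest contact at the top of the barrier is O2···H8 at 2.25 Å. What does that turn cost us? Barriers count from the first minimum, as gas-phase electronic energy. We write on the board a climb of 12.9 kcal/mol to the saddle point for compound P. Each barrier comes from one starting conformer only. The second minimum of compound P sits 2.1 kcal/mol above the first. The potential was trained to match ωB97M-V with def2-TZVPD.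

Compound Q gets the same treatment, with the chlorophenyl ring now swinging against the pyrrole. Around C16-C12 of compound Q, C15 bears a chlorine, C14 bears a hydrogen, C11 bears a branched alkyl carbon and C10 bears a hydrogen. Going through the plane brings C11 of compound Q past C14 and C10 past C15. In the starting form the angle between the two ring planes of compound Q is about 70°, at the top of the barrier 2°, in the final form about 60°. Where C11 of compound Q passes C14, the nearest approach is H13···H14 at 1.95 Å. We enter a 7.5 kcal/mol barrier for compound Q beside the first entry. End minus start of compound Q is 0.3 kcal/mol, too little to call one the lower. One saddle point was found per molecule, and others may exist. Which of the pair sits higher on the board? Compound P has the higher barrier, 5.4 kcal/mol above that of compound Q. We keep both drawings in view, the pyrazole with its azetidine and the pyrrole with its imidazole-bearing carbon. These are different molecules, so a gap in barrier need not come from the axis alone.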